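`CC(C)C[C:3]1=[C:1](C)[CH2:9][S:2](=O)(=O)[CH2:4]1>>CC(C)C[C:3]([C:1](C)=[CH2:9])=[CH2:4].O=[S:2]=O`

`C[C:1]1=[C:3](F)[CH2:4][S:2](=O)(=O)[CH2:9]1>>C[C:1]([C:3](F)=[CH2:4])=[CH2:9].O=[S:2]=O`

The two reactions drawn here belong to one class: read from left to right, each is a cheletropic loss of sulfur dioxide from a 3-sulfolene to a diene.

Same in both: the reactant is a five-membered ring holding one sulfur with two oxygens on it and one carbon-carbon double bond. The labels run alike in the isobutyl member and the fluoro member. S2 sits between the methylene carbons C4 and C9, C9 is bonded to C1, C4 is bonded to C3, and C1 and C3 share the ring double bond. C1 carries a methyl group in both members. Two bonds break, C4-S2 and C9-S2, and no new connection between atoms forms. As drawn, C4-C3 rises to a double bond, C1-C9 rises to a double bond, and C3-C1 drops to a single bond. The one change between the members is the group on C3: an isobutyl group in the isobutyl member, a fluoro group in the fluoro member. That group sits directly on a reacting atom: C3 keeps its three neighbours, its two ring bonds change order, and it is bonded to C4, whose bond to S2 breaks. Each reaction gives sulfur dioxide, from S2 and its two oxygens, and an open-chain diene with methylene ends at C4 and C9, the methyl group on C1 and the varied group on C3.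

Electronic energy and the level B3LYP-D3(BJ)/def2-SVP apply to every barrier here; the energies in both media rest on the geometries optimised in the gas phase; either member's barrier starts from the reactant at its lowest located minimum; a gap is called only where it is larger than 1.0 kcal/mol. In the gas phase the barrier is 23.1 kcal/mol for the isobutyl member and 20.0 kcal/mol for the fluoro member; the gap is 3.1 kcal/mol, and the lower barrier is the fluoro member's. In a conductor-like polarizable continuum model of toluene, the isobutyl member has a barrier of 23.8 kcal/mol and the fluoro member one of 20.6 kcal/mol; between the two lies a gap of 3.2 kcal/mol, the fluoro member being the lower. Set against the gas phase, the conductor-like model of toluene moves the isobutyl member's barrier by +0.7 kcal/mol and the fluoro member's by +0.6 kcal/mol; with its sign, as the fluoro member's barrier less the isobutyl member's, the gap reads -3.1 kcal/mol and then -3.2 kcal/mol: a move of 0.1 kcal/mol. Across 397 counted pairs of 293 reactions in this class, a gap moves by 0.4 kcal/mol in the median where a barrier moves by 0.6 kcal/mol (sizes alone), and by 0.8 kcal/mol or less in eight pairs of ten; where the gap is called in the gas phase, in 225 pairs, the order holds in the conductor-like model of toluene in 197, turns in none and is too close to call in 28; the count takes in this pair too. Should a further pair of this class come up, the gap in the conductor-like model of toluene is usually found within 0.8 kcal/mol of the gap in the gas phase; against a gap's 0.4 kcal/mol, a barrier's own median move is 0.6 kcal/mol: more, but not twice as much; none of these numbers says how accurate the continuum model is. This pair's own move of the gap, 0.1 kcal/mol, lies within the 0.8 kcal/mol that covers eight cases of ten; the pair's order holds: the fluoro member has the lower barrier in the gas phase and in the conductor-like model of toluene.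

How often such an estimate holds was counted on some computed cases of the class; for further cases it may hold less often.

With the geometries unchanged, a better level, ωB97M-V/def2-TZVP, gives gas-phase barriers of 35.7 kcal/mol for the isobutyl member and 33.9 kcal/mol for the fluoro member.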